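I start with what is drawn. The reactant is `C=[CH:3][CH2:2][C:4](=[O:6])[NH:1]N`. C4 is a carbonyl carbon, double-bonded to O6. It has two further neighbours, C2 on one side and N1 on the other. N1 carries one hydrogen and a second nitrogen, so this is a hydrazide. C2 is a methylene group, set between the carbonyl and a vinyl group. C3 is the inner carbon of that vinyl group, and the terminal carbon beyond it carries no label. N1 and C3 are not bonded; they stand three bonds apart, through C4 and C2.

Now the whole step: `C=[CH:3][CH2:2][C:4](=[O:6])[NH:1]N>>[O:6]=[C:4]=[CH2:2].C=[CH:3][NH:1]N`. I read the right side. One product is the ketene `[CH2:2]=[C:4]=[O:6]`, built from C2, C4 and O6. The other is `C=[CH:3][NH:1]N`, where N1 sits on C3, and the terminal double bond at C3 is still drawn.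

What must change? N1-C3 forms. C2-C3 breaks. N1-C4 breaks. C2-C4 rises to a double bond. That makes one new bond and two lost. The ring of the transition state holds four atoms: N1, C3, C2 and C4. O6 stands outside it. That list is my map.

The forecaster reasoned that this was a shift of nitrogen across a four-center ring with no hydrogen to carry. It thought such a shift would be electronically disfavored. The forecaster argued that N1-C4 would be an amide-type bond reinforced by the carbonyl. It expected the step to be endothermic as well, with a stabilized hydrazide traded for a reactive ketene and an enamine-like hydrazine. The forecaster concluded that these costs would all feed the barrier.

The forecaster expected C2-C3 to stretch first because it would be the weakest link. It expected ketene-like character to build at C2 and C4 during that stretch. It reasoned that N1-C4 would let go only once the bond from N1 to C3 had grown. The forecaster judged that the transition state would be late, since the step should be endothermic and the hardest bond should break last. The forecaster pictured one concerted stage over a single saddle, with no plateau on the way.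

So I walk the path from the reactant end to the product end. I need the conventions first. What follows is electronic energy at B3LYP-D3(BJ)/def2-SVP in the gas phase wherever nothing else is named, with each barrier counted from the minimum at the reactant end of the path. Bond orders are Wiberg bond orders in the IAO basis.

Three bonds carry the story: N1-C3, C2-C3 and N1-C4. I take a point on the climb and read those three.

25% into the stretch of the path in which the bonds change, the electronic energy at B3LYP-D3(BJ)/def2-SVP in the gas phase stands at 62.3 kcal/mol above the minimum at the reactant end of the path; N1-C3 is 1.91 Å long (bond order 0.29), C2-C3 is 1.71 Å long (0.89), N1-C4 is 1.49 Å long (0.90).

Next I want the top. Where does it sit on the path?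

The transition state comes at 40% of the stretch of the path in which the bonds change. The blind forecast that the transition state would be late does not hold: judged by how far the bond changes have come, the transition state is central.

How high is that top? The calculation gives an 84.2 kcal/mol barrier in electronic energy above the minimum at the reactant end of the path at B3LYP-D3(BJ)/def2-SVP in the gas phase. Beside it stands an 85.5 kcal/mol barrier in electronic energy above the minimum at the reactant end of the path at ωB97M-V/def2-TZVP//B3LYP-D3(BJ)/def2-SVP in the gas phase. On the height, the blind forecast of 62.0 kcal/mol for the barrier in electronic energy above the minimum at the reactant end of the path at B3LYP-D3(BJ)/def2-SVP in the gas phase was 22.2 kcal/mol too low.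

Now the sequence. I take the two bonds at N1. Which of them moves first?

Along the path N1-C3 changes before N1-C4. I pin that down: N1-C3 is half changed at 36% of the stretch of the path in which the bonds change, and N1-C4 is half changed at 57% of that stretch. As for C2-C3 against N1-C4, the blind forecast that C2-C3 would change before N1-C4 along the path stays open: the calculation does not settle it.

I count the stages next. The forecast that the path would run in one stage holds: the path has a single stage.

Then I go past the top and read the same three bonds again.

99% into the stretch of the path in which the bonds change, the electronic energy at B3LYP-D3(BJ)/def2-SVP in the gas phase stands at 39.4 kcal/mol above the minimum at the reactant end of the path; N1-C3 is 1.41 Å long (bond order 1.09), C2-C3 is 3.04 Å long (0.00), N1-C4 is 2.29 Å long (0.16). At 99% of that stretch the path is not yet at its end: the energy there lies 5.0 kcal/mol above the minimum at the product end of the path. The step comes with a reaction energy in electronic energy between the minima at the two ends of the path at B3LYP-D3(BJ)/def2-SVP in the gas phase that comes to 34.4 kcal/mol.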